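`NC(=O)[CH2:5]/[CH:3]=[CH:9]\[CH:8]=[CH:10]/[CH:6]=[CH2:4]>>NC(=O)/[CH:5]=[CH:3]/[CH:9]=[CH:8]\[CH:10]=[CH:6]/[CH3:4]`

`F[CH2:5]/[CH:3]=[CH:9]\[CH:8]=[CH:10]/[CH:6]=[CH2:4]>>F/[CH:5]=[CH:3]/[CH:9]=[CH:8]\[CH:10]=[CH:6]/[CH3:4]`

The two reactions shown share their class: either one, taken from left to right as drawn, is a [1,7]-sigmatropic hydrogen shift.

The single change between the two structures is the group on C5: the carbamoyl member carries a carbamoyl group there, the fluoro member a fluorine atom. On the left-hand side of each reaction stands an open chain of seven carbon atoms, running C5, C3, C9, C8, C10, C6, C4, with three double bonds. In this chain C5 is a saturated carbon bearing H5 and the varied group, and C4 is a methylene end. On the right-hand side stands an isomer with the same chain of atoms, in which C5 is a doubly bonded carbon and C4 is a methyl carbon bearing the former H5. In both members, the right-hand side has the new H5-C4 bond, and H5-C5 is lost. C5-C3, C9-C8 and C10-C6 rise to double bonds. C3-C9, C8-C10 and C6-C4 drop to single bonds. On each side the varied group is bonded directly to C5, an atom whose bonds change. On the left-hand side it shares that carbon with H5. On the right-hand side it stands on the carbon of the C5-C3 double bond, at the opposite end of the chain from H5.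

Reactants and products keep the structures optimised at B3LYP-D3(BJ)/def2-SVP, at whichever level their energy is computed; what is compared throughout is the electronic reaction energy in the gas phase; lower means further towards the negative; at 1.0 kcal/mol or less apart, two reaction energies are too close to call; both reaction energies are defined alike: the difference between the reactant and the product, each at its lowest located minimum, with the left-hand side subtracted.

The carbamoyl member has a reaction energy of -5.1 kcal/mol at B3LYP-D3(BJ)/def2-SVP, the fluoro member one of -4.7 kcal/mol; with a difference of 0.4 kcal/mol no lower member is named.

The reaction energies at ωB97M-V/def2-TZVP are -3.2 kcal/mol (the carbamoyl member) and -4.4 kcal/mol (the fluoro member): the fluoro member is lower in reaction energy by 1.2 kcal/mol.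

Run the fluoro member's reaction forwards and the carbamoyl member's backwards, on paper: the energy of that exchange is the fluoro member's reaction energy less the carbamoyl member's.

The step from B3LYP-D3(BJ)/def2-SVP to ωB97M-V/def2-TZVP changes the reaction energy of the carbamoyl member by +1.9 kcal/mol and that of the fluoro member by +0.3 kcal/mol; the difference reads +0.4 kcal/mol at B3LYP-D3(BJ)/def2-SVP and -1.2 kcal/mol at ωB97M-V/def2-TZVP and so changes by 1.6 kcal/mol.

For 164 counted pairs from 66 reactions of the class, 1.2 kcal/mol is the median size of a difference's change, 0.7 kcal/mol that of a reaction energy's shift; in eight pairs out of ten the change is 2.3 kcal/mol or less; for the 96 pairs that can be ranked at B3LYP-D3(BJ)/def2-SVP, the ranking at ωB97M-V/def2-TZVP is the same in 80, reversed in none and too close to call in 16; the pairs counted for the class include this pair.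

If a further pair from the class is to be judged, take the difference as it stands at B3LYP-D3(BJ)/def2-SVP and use that value at ωB97M-V/def2-TZVP: eight pairs out of ten stay within 2.3 kcal/mol; the lower member stays the lower in 80 of 96 pairs that can be ranked; single reaction energies are shifted no more than differences in this class: 0.7 kcal/mol against 1.2 kcal/mol in the median; what is measured is the change of level, not the error of either level.

In this pair the difference changes by 1.6 kcal/mol, within the rule's 2.3 kcal/mol; the call is too close at B3LYP-D3(BJ)/def2-SVP; at ωB97M-V/def2-TZVP the lower reaction energy belongs to the fluoro member.

How often such an estimate holds was counted on some computed cases of the class; for further cases it may hold less often.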